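`CC(C)[C:7](C(C)C)([SiH3:1])[C:2]#[N:5]`

Let us begin with what is on the board. C7 carries two isopropyl groups, a silyl group through Si1 and a cyano group through C2, and N5 stands at the far end of that cyano group, bonded to C2 alone. Written out, the step is `CC(C)[C:7](C(C)C)([SiH3:1])[C:2]#[N:5]>>CC(C)[C:7](C(C)C)=[C:2]=[N:5][SiH3:1]`.

The step drawn here, read from left to right, is a 1,3 shift of silicon from carbon to nitrogen in alpha-silyl nitriles.

Reading the two sides against each other, we see that the Si1-C7 bond breaks and the Si1-N5 bond forms. C7-C2 rises to a double bond, and C2-N5 is drawn as a double bond on the right. The two isopropyl groups stay on C7 on both sides.

What might we say from the drawing alone? The forecaster pictured a cyclic arrangement in which silicon would bridge C7 and N5 at once. It expected silicon to tolerate this bridging better than carbon would. The forecaster reasoned that the cyano group would still have to bend, and it argued that this would keep the barrier up. The forecaster expected the flattening of C7 to lower the barrier somewhat. On the sequence, the forecaster reasoned that Si1-C7 would have to stretch before silicon could reach N5. It expected the breaking bond to change earlier than the forming one. The forecaster assumed a roughly thermoneutral step, and it concluded that the transition state would be central. A single shift through one transition state should give a path in one stage.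

Now we follow the path from the reactant end. Unless something else is named, an energy here is an electronic energy at B3LYP-D3(BJ)/def2-SVP in the gas phase and a barrier is counted from the minimum at the reactant end of the path. By bond order is meant the Wiberg bond order in the IAO basis.

Let us look at Si1 and its contacts to C7 and N5: 26% into the stretch of the path in which the bonds change, the electronic energy at B3LYP-D3(BJ)/def2-SVP in the gas phase stands at 38.2 kcal/mol above the minimum at the reactant end of the path; Si1-N5 is 2.42 Å long (bond order 0.10), Si1-C7 is 2.23 Å long (0.59).

Where does the transition state lie? The transition state is reached at 43% of the stretch of the path in which the bonds change. On its position, the blind forecast that the transition state would be central holds: at the transition state the two forming and breaking bonds stand, on average, at 50% of their change in bond order; under 40% counts as early and over 60% as late, so it is central; the per cent of the stretch measures something else, the place on the way.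

How high is it? The calculation offers a barrier that comes to 49.0 kcal/mol in electronic energy above the minimum at the reactant end of the path at ωB97M-V/def2-TZVP//B3LYP-D3(BJ)/def2-SVP in the gas phase. Beside it stands a barrier that comes to 50.4 kcal/mol in electronic energy above the minimum at the reactant end of the path at B3LYP-D3(BJ)/def2-SVP in the gas phase. The blind forecast of 32.0 kcal/mol for the barrier in electronic energy above the minimum at the reactant end of the path at B3LYP-D3(BJ)/def2-SVP in the gas phase lies 18.4 kcal/mol under the calculated value.

Which of Si1-C7 and Si1-N5 moves ahead of the other along the path? The blind forecast that Si1-C7 would change before Si1-N5 along the path stays open: the calculation does not settle it.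

And the profile as a whole? The forecast that the path would run in one stage holds: the path runs in one stage.

We return to Si1-N5 and Si1-C7: 100% into the stretch of the path in which the bonds change, the electronic energy at B3LYP-D3(BJ)/def2-SVP in the gas phase stands at 16.1 kcal/mol above the minimum at the reactant end of the path; Si1-N5 is 1.80 Å long (bond order 0.78), Si1-C7 is 3.21 Å long (0.04).

At 100% of that stretch the path is not yet at its end: the energy there lies 11.9 kcal/mol above the minimum at the product end of the path. Between the two minima we have a reaction energy of 4.2 kcal/mol in electronic energy between the minima at the two ends of the path at B3LYP-D3(BJ)/def2-SVP in the gas phase. At this level, the step is more uphill than the roughly thermoneutral one that the forecaster assumed.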